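`c1ccc(O[C@H:1]2[CH:9]=[CH:5][O:2]2)cc1>>c1ccc(O/[CH:1]=[CH:9]/[CH:5]=[O:2])cc1`

`C[Si](C)(C)[C@H:1]1[CH:9]=[CH:5][O:2]1>>C[Si](C)(C)/[CH:1]=[CH:9]/[CH:5]=[O:2]`

The two reactions shown share their class: either one, taken from left to right as drawn, is a four-electron ring opening of a 2H-oxete.

The single change between the two structures is the group on C1: the phenoxy member carries a phenoxy group there, joined to C1 through its oxygen atom, and the trimethylsilyl member carries a trimethylsilyl group, joined to C1 through its silicon atom. On the left-hand side of each reaction stands a four-membered ring of C1, C9, C5 and O2, in which C9 and C5 are joined by a double bond, O2 bridges C5 and C1, and C1 bears one hydrogen atom and the group. On the right-hand side of each stands an open chain, an aldehyde with O2 on C5 at one end and the group on C1 at the other. Both reactions share one set of bond changes. O2-C1 breaks, which opens the ring. O2-C5 rises to a double bond, C5-C9 drops to a single bond, and C9-C1 rises to a double bond, drawn with C5 and the group on opposite sides. On both sides of each reaction the group stands directly on C1, an atom whose bonds change: on the left as a substituent of the ring carbon bonded to O2, on the right as a substituent at the end of the C9-C1 double bond.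

Only the level changes; the reaction energies stay electronic and in the gas phase; lower means more negative or less positive, and a lower member is named only where the two differ by more than 1.0 kcal/mol; the same structures, those optimised at B3LYP-D3(BJ)/def2-SVP, are used at both levels; both reaction energies are defined alike: the difference between the reactant and the product, each at its lowest located minimum, with the left-hand side subtracted.

Taken at B3LYP/def2-SVP, the reaction energy is -29.9 kcal/mol in the phenoxy member's case and -31.1 kcal/mol in the trimethylsilyl member's: the trimethylsilyl member is lower in reaction energy by 1.2 kcal/mol.

The reaction energies at B3LYP-D3(BJ)/def2-SVP are -29.8 kcal/mol (the phenoxy member) and -30.5 kcal/mol (the trimethylsilyl member): a difference of 0.7 kcal/mol, too close to call.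

The difference, the trimethylsilyl member's reaction energy less the phenoxy member's, is what a formal exchange would cost or give: the trimethylsilyl member's reaction forwards together with the phenoxy member's backwards.

Between B3LYP/def2-SVP and B3LYP-D3(BJ)/def2-SVP the shifts in reaction energy are +0.1 kcal/mol for the phenoxy member, +0.6 kcal/mol for the trimethylsilyl member; the difference between the two changes by 0.5 kcal/mol, from -1.2 kcal/mol to -0.7 kcal/mol.

In this class, where 368 pairs of 264 reactions are counted, one reaction energy shifts by 0.6 kcal/mol and a pair's difference by 0.3 kcal/mol (median sizes); in eight pairs out of ten the difference changes by 0.6 kcal/mol at most; a lower member can be named at B3LYP/def2-SVP in 310 pairs: at B3LYP-D3(BJ)/def2-SVP the same member is lower in 297, the other in none, and the call is too close in 13; that count includes this pair.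

On a further pair from this class, the difference at B3LYP/def2-SVP is kept as the estimate at B3LYP-D3(BJ)/def2-SVP, with 0.6 kcal/mol either way covering eight cases out of ten; in 297 of the 310 ranked pairs the lower member stays the same; for a single reaction energy the median shift is 0.6 kcal/mol, two times the difference's 0.3 kcal/mol or more; the accuracy of either level is not what these counts test.

The rule, applied to this pair, misses by 0.5 kcal/mol, within the 0.6 kcal/mol allowed; and a ranking is possible at B3LYP/def2-SVP (the trimethylsilyl member lower) but not at B3LYP-D3(BJ)/def2-SVP.

How often such an estimate holds was counted on some computed cases of the class; for further cases it may hold less often.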